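In the diene `FC(F)(F)/[CH:5]=[CH:9]/[CH:7]=[CH2:3]` a trifluoromethyl group sits on C5, while the other terminus, C3, is an unsubstituted methylene end. In the alkene `CO/[CH:1]=[CH:6]/[N+](=O)[O-]` the methoxy group sits on C1 and the nitro group on C6. The product `CO[C@@H:1]1[C@@H:5](C(F)(F)F)[CH:9]=[CH:7][CH2:3][C@H:6]1[N+](=O)[O-]` holds a six-membered carbocycle, in which the carbon bearing the trifluoromethyl group is joined to the carbon bearing the methoxy group, and the methylene carbon to the carbon bearing the nitro group. Two sigma bonds are needed for this: C3-C6 forms and C5-C1 forms. Within the diene, C3-C7 drops to a single bond and C9-C5 drops to a single bond, while C7-C9 rises to a double bond. In the alkene, C6-C1 drops to a single bond. At the saddle point the reacting atoms form a ring of six atoms, and its shape is endo. The saddle point and the minima on both sides were optimised at B3LYP-D3(BJ)/def2-SVP; the two other levels enter as single points on those geometries.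

How high does the saddle point lie above the two separate reactants? By how much does that height differ when the same structures are evaluated at another level? How does the energy of the cycloadduct relative to the reactants differ among these levels? A convention comes before any value: the level is B3LYP-D3(BJ)/def2-SVP in the gas phase and the energies are given in electronic energy, unless something else is named; a barrier is counted from the separated molecules.

The shifts are taken from the level of the geometry. For the first single-point level, set against B3LYP-D3(BJ)/def2-SVP, PBE0-D3(BJ)/def2-SVP//B3LYP-D3(BJ)/def2-SVP lowers the barrier, counted from the separated molecules, by 1.7 kcal/mol, both in electronic energy in the gas phase. For the second, set against B3LYP-D3(BJ)/def2-SVP, ωB97X-D/def2-SVP//B3LYP-D3(BJ)/def2-SVP raises the barrier, counted from the separated molecules, by 3.9 kcal/mol, both in electronic energy in the gas phase.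

The barriers themselves stand in the same order of levels: on the geometries optimised at B3LYP-D3(BJ)/def2-SVP, the saddle point's and those of the minima on both sides, the barrier in electronic energy above the separated molecules in the gas phase comes to 16.3 kcal/mol at B3LYP-D3(BJ)/def2-SVP, 14.6 kcal/mol at PBE0-D3(BJ)/def2-SVP and 20.2 kcal/mol at ωB97X-D/def2-SVP.

The energy of ring formation is treated separately. The optimisation level yields a reaction energy of -43.0 kcal/mol in electronic energy between the separate, relaxed molecules of the two sides at B3LYP-D3(BJ)/def2-SVP in the gas phase. The first single-point level has a reaction energy of -52.2 kcal/mol in electronic energy between the separate, relaxed molecules of the two sides at PBE0-D3(BJ)/def2-SVP//B3LYP-D3(BJ)/def2-SVP in the gas phase. The second single-point level returns a reaction energy of -50.7 kcal/mol in electronic energy between the separate, relaxed molecules of the two sides at ωB97X-D/def2-SVP//B3LYP-D3(BJ)/def2-SVP in the gas phase. Outside that comparison, ωB97M-V/def2-TZVP, which benchmarks usually find more accurate, gives this step a barrier of 23.9 kcal/mol and a reaction energy of -45.0 kcal/mol on the same geometries.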